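In the reactant `C[S@:8](=[O:3])[CH2:4][CH2:5]C1CC1`, the sulfur S8 bears a methyl group, the oxygen O3 through a drawn double bond, and the methylene carbon C4. Next along the chain stands C5, a second methylene carbon, which carries the hydrogen H5, one further hydrogen and a cyclopropyl group. That group is a three-membered carbocycle, attached to C5 through one of its ring carbons. The sulfur S8 is drawn as a stereocentre, and C4 and C5 form the two-carbon link between S8 and the cyclopropyl group. The step as drawn is `C[S@:8](=[O:3])[CH2:4][CH2:5]C1CC1>>C[S:8][OH:3].C1CC1[CH:5]=[CH2:4]`. As drawn, from left to right, this step is a sulfoxide syn elimination. One molecule enters and two leave, and no other reagent is drawn. The oxygen O3 is the atom that receives a hydrogen: the bond H5-O3 forms and H5-C5 breaks, which moves H5 from C5 to O3. The sulfur parts from the carbon chain as C4-S8 breaks. The carbons C4 and C5, joined by a single bond in the reactant, each give up one substituent, and C5-C4 rises to a double bond. The methyl group on S8 and the cyclopropyl group on C5 stay in place, and the three-membered ring stays closed. What is new in the products is the oxygen-hydrogen group of methanesulfenic acid `C[S:8][OH:3]`, on a sulfur that now has a single bond to O3 and no stereocentre, and the terminal double bond of vinylcyclopropane `C1CC1[CH:5]=[CH2:4]`. Gas phase, electronic energies, barriers from the reactant at its lowest located minimum; the geometries come from B3LYP-D3(BJ)/def2-SVP. This step's barrier reads 24.8 kcal/mol at B3LYP-D3(BJ)/def2-SVP and 32.6 kcal/mol at B3LYP-D3(BJ)/def2-TZVP, a move by +7.8 kcal/mol. Over 60 steps of the class, computed alike, that change has a median of +6.5 kcal/mol; its middle eight tenths run from +5.7 kcal/mol to +7.4 kcal/mol: this step lies over the upper end of that span. For a next step of this class computed alike: add the class's median to the barrier at B3LYP-D3(BJ)/def2-SVP and allow for 0.9 kcal/mol: in eight of ten or more of these steps the sum lay that near the barrier at B3LYP-D3(BJ)/def2-TZVP. For this step the sum is 31.3 kcal/mol and the barrier at B3LYP-D3(BJ)/def2-TZVP 32.6 kcal/mol: 1.3 kcal/mol apart, outside the allowance; taken as it is, the barrier at B3LYP-D3(BJ)/def2-SVP misses that at B3LYP-D3(BJ)/def2-TZVP by 7.8 kcal/mol; this step is itself among the 60 steps counted.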